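Which groups sit on or next to the reacting atoms of this step? The reaction as drawn is `FC(F)(F)/[CH:4]=[CH:5]/[CH2:9][B:3]1OCCO1>>FC(F)(F)[C@H:4]([CH:5]=[CH2:9])[B:3]1OCCO1`. The step drawn here, read from left to right, is a 1,3-borotropic shift of an allylboron compound.

What does the carbon chain of the reactant carry? In `FC(F)(F)/[CH:4]=[CH:5]/[CH2:9][B:3]1OCCO1` the reacting chain runs from C4 through C5 to C9. C4 bears the trifluoromethyl group and one hydrogen, C5 bears one hydrogen, and C9 is a methylene carbon with two hydrogens. The double bond lies between C4 and C5 and is drawn trans, with the trifluoromethyl group and C9 on opposite sides of it. The reactant holds no stereocentre.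

What sits on boron? The boronic ester is a five-membered ring of one boron, two oxygen and two carbon atoms, the two carbons being methylene groups joined to each other. B3 holds both ring oxygens, and its third bond goes to C9. Boron carries no formal charge, and neither does any other atom in the drawing.

Which bonds change? B3-C9 breaks, and B3-C4 forms at the other end of the chain. C9-C5 rises to a double bond, and C5-C4 drops to a single bond. The ring oxygens stay on B3 throughout, and the trifluoromethyl group stays on C4.

What is new in the product? In `[CH2:9]=[CH:5][C@H:4]([B:3]1OCCO1)C(F)(F)F` the double bond stands at the end of the chain, with C9 as a methylene end. C4 now bears boron, the trifluoromethyl group, hydrogen and C5, four different substituents, and it is drawn as a stereocentre of one configuration.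

Gas phase, electronic energies, barriers from the reactant at its lowest located minimum; the geometries come from B3LYP-D3(BJ)/def2-SVP.

42.1 kcal/mol at B3LYP-D3(BJ)/def2-SVP, 41.6 kcal/mol at ωB97M-V/def2-TZVP: this step's barrier moves by -0.5 kcal/mol between the two. For that change the class's median is -1.6 kcal/mol over 131 steps computed alike; eight of ten lie between -2.9 kcal/mol and -0.5 kcal/mol; this step lies at the upper edge of that span. The barrier at B3LYP-D3(BJ)/def2-SVP with the class's median added came within 1.3 kcal/mol of the barrier at ωB97M-V/def2-TZVP in eight of ten or more of these steps: allow for as much on a next step of the class. This step's own sum, 40.5 kcal/mol, misses its barrier at ωB97M-V/def2-TZVP by 1.1 kcal/mol: within the allowance; without the median added the miss is 0.5 kcal/mol; this step is itself among the 131 steps counted.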